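For the step `CO/[C:6]([C:8](=[OH+])[CH:9]=[CH2:4])=[CH:1]\Cl>>CO[C:6]1=[C:8](O)[CH+:9][CH2:4][C@H:1]1Cl`, how far along its path does the saddle point lie, and where does that place stand among the steps of its class?

One bond has to be made, C4-C1, and none has to be broken. C4-C9 drops to a single bond, and in the same step C6-C1 drops to a single bond. The reaction runs within one molecule, and the new bond joins the two ends of its carbon chain.

As drawn, from left to right, this step is a Nazarov cyclisation.

The reactant, `[CH2:4]=[CH:9][C:8](=[OH+])/[C:6](=[CH:1]/Cl)OC`, is an open chain of five carbon atoms, which run C4, C9, C8, C6, C1. Its two carbon-carbon double bonds are C4-C9 and C6-C1, and C8 stands in the middle between them. C8 carries a doubly bound oxygen atom that bears one hydrogen and the formal positive charge of the cation. The reacting atom C4 is a methylene end with two hydrogens and no other group, and its neighbour C9 bears one hydrogen. The other reacting atom, C1, bears one hydrogen and a chlorine atom, and its neighbour C6 bears a methoxy group. The chain therefore carries three groups other than hydrogen: the chlorine atom on one reacting end, the methoxy group next to that end, and the protonated oxygen at the centre. Around the second reacting end, C4, the chain carries hydrogens alone.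

The product, `CO[C:6]1=[C:8](O)[CH+:9][CH2:4][C@H:1]1Cl`, has a ring of five carbon atoms, which run C1, C6, C8, C9, C4 and back to C1 through the new bond. It is a cation as well, with one formal positive charge, and that charge is drawn on C9, which bears one hydrogen. The oxygen on C8 is drawn as a hydroxy group. The one double bond drawn in the ring joins the carbon with the methoxy group to the carbon with the hydroxy group. C4 is a ring methylene group, bound to C9 and C1. C1 is a stereocentre, drawn with one configuration, and bears the chlorine atom and one hydrogen. C9-C8 is drawn as a single bond in the reactant and in the product.

How far has C4-C1 come at the saddle point?

Energies are electronic, at B3LYP-D3(BJ)/def2-SVP in the gas phase, counted from the minimum at the reactant end of the path; how far a bond has come means the share made of its change in Wiberg bond order between the path's two ends. This step's barrier is 8.7 kcal/mol and its reaction energy -21.7 kcal/mol. The saddle point in numbers: C4-C1 2.29 Å (bond order 0.34). At the saddle point the forming bond has come 31% of its way; its class, 134 steps computed alike, has a median of 40%, with eight of ten from 33% to 50%: this step lies under the lower end of that span. Halved at the median of their reaction energies, -5.8 kcal/mol, these steps show a median of 36% at the saddle points of the half with the lower reaction energies and of 46% in the other half: in this class the bonds have come less far at the saddle points of the steps with the lower reaction energies; this step is of the half with the lower reaction energies. Beside two other classes computed alike, from the most downhill on, each with its median reaction energy and the median of how far the bonds have come at its saddle points: 69 steps of the kind a 1,3-dipolar cycloaddition of a nitrile ylide to an alkyne: -89.7 kcal/mol, 17%; 251 steps of the kind a [2+2] cycloaddition of two ketenes to a 4-alkylidene beta-lactone (the diketene type): -30.7 kcal/mol, 33%; this step's own class, 134 steps: -5.8 kcal/mol, 40%. Eight of ten or more of the steps of this step's class keep within 10 points of its median; allow for as much on a next step of the class; less far the lower that next step's reaction energy.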